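A carbonyl group, a diazo group and a methylene group sit on or next to the reacting atoms, as the labelled reaction sets out: `O=[C:4]([CH:6]=[N+:2]=[N-:7])[CH2:1]Cc1ccc(F)cc1>>[N:7]#[N:2].O=[C:4]=[CH:6][CH2:1]Cc1ccc(F)cc1`. The step drawn here, read from left to right, is a Wolff rearrangement.

The single reactant, `[N-:7]=[N+:2]=[CH:6][C:4](=O)[CH2:1]Cc1ccc(F)cc1`, is a diazo ketone. C4 is the carbonyl carbon: besides its oxygen it bears two carbons, C1 and C6. C6 is the diazo carbon: it bears one hydrogen, is singly bonded to C4 and is joined by a double bond to N2. N2 carries the formal positive charge and is joined by a double bond to N7, the terminal nitrogen, which carries the formal negative charge. Read along the labelled atoms, the chain runs N7, N2, C6, C4, C1. C1 is a methylene carbon with two hydrogens. Its remaining neighbour is a second methylene carbon, unlabelled, and this is attached to a six-membered benzene ring that has fluorine para to the chain. Neither that methylene group nor the ring has a bond among those that change.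

One molecule is drawn on the left and two on the right. Two bonds break, C1-C4 and C6-N2, and one forms, C1-C6. C4-C6 rises to a double bond. N2 and N7 make up dinitrogen, `[N:7]#[N:2]`, with a triple bond as N2-N7. The other product, `O=[C:4]=[CH:6][CH2:1]Cc1ccc(F)cc1`, is a ketene: C4 now bears only its oxygen and C6, with a double bond to each, and C6 bears C4, its hydrogen and the new neighbour C1. Neither product carries a formal charge.

B3LYP-D3(BJ)/def2-SVP for energies, geometries and harmonic frequencies alike, an ideal gas at 298.15 K and 1 atm; in this class one molecule passes through the saddle point, and barriers count from the reactant at its lowest located minimum. Added here are the changes in zero-point energy and thermal enthalpy and the entropy term, which is minus the temperature times the change in entropy. 43.3 kcal/mol in electronic energy, 38.4 kcal/mol in free energy: a correction of -4.9 kcal/mol. One molecule keeps its translation and nearly all its rotation: the entropy term alone comes to -2.0 kcal/mol. In the 104 reactions counted for this class the median correction is -4.9 kcal/mol, four in five from -5.6 kcal/mol to -3.6 kcal/mol; here it lies inside that range. Taking 4.9 kcal/mol off the electronic barrier of each of these reactions gave the one in free energy to within 1.3 kcal/mol in at least four cases in five: the margin to keep. Here: 43.3 kcal/mol less 4.9 kcal/mol leaves 38.4 kcal/mol, against 38.4 kcal/mol computed: 0.0 kcal/mol apart, inside the margin. With the geometries unchanged, a better level, ωB97M-V/def2-TZVP, gives this step an electronic barrier of 32.9 kcal/mol.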